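`[cH:7]1[c:3]2[c:6](-[c:2]3[cH:1]ccc[c:9]3[Cl:10])[cH:5]c(C3CCN(C(C)C)CC3)cc2n(-c2c(Cl)cccc2Cl)c(=O)c1`

The part that moves is the chlorophenyl ring on C6, and I turn it about C2-C6. It has six members and sits on the carbocyclic half of the quinolinone, beside the ring fusion. Here is the drawing: `[cH:7]1[c:3]2[c:6](-[c:2]3[cH:1]ccc[c:9]3[Cl:10])[cH:5]c(C3CCN(C(C)C)CC3)cc2n(-c2c(Cl)cccc2Cl)c(=O)c1`

Both geometries and energies were produced by OrbMol v2, which is a neural network potential. I hold the quinolinone still and follow the ring through one passage. The motion is a biaryl-type turn through the plane. Around C2-C6, C3 belongs to a fused ring, C5 bears a hydrogen, C9 bears a chlorine and C1 bears a hydrogen.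

The forecaster, with only the drawing, reasoned that the peri hydrogen H7 and the chlorine on C9 together held the rings far out of one plane at the start. The forecaster judged the stated passage the cheaper of the two flat routes, for the chlorine met only the small H5 and stayed out of the peri bay. Even so, it saw both sides pressing at once, with a hydrogen-hydrogen contact across the bay as costly as in a phenylnaphthalene and the chlorine adding more as it bent away. It thought the flat form could splay, stretch and pucker at the exocyclic bond, yet the bay contact pushed that bond toward the chlorine, and the two strains partly worked against each other. The piperidinyl group beside C5 seemed to buttress H5 a little and limit its retreat. The far dichlorophenyl group and the carbonyl looked like spectators, and conjugation in the flat form promised little back. From these reasons it committed to one angle for the start and one figure for the barrier.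

Now I open the calculation. The potential imitates ωB97M-V in def2-TZVPD. I start with the geometry. The twist about C2-C6 passes from about 75° through 11° in the transition structure to about 75°. For the twist at the start the guess, 75°, equals what was computed. At the transition state the torsion angle C9-C2-C6-C3 comes to 165°. In the flat form C9 lines up with C5, and C1 with C3. Where C9 passes C5, the nearest approach is Cl10···H5 at 2.26 Å. Where C1 passes C3, H1···H7 closes to 1.69 Å in the transition structure. C2-C6 is 1.49 Å before the turn, 1.51 Å at the transition state and 1.49 Å after the turn. Before the turn the angle C1-C2-C6 is 120°, at the saddle point 121°, after the turn 120°.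

I turn to the energy. The zero is the starting minimum, with gas-phase electronic energy. I read off a barrier of 24.1 kcal/mol. A single initial conformer stands behind the barrier. End minus start is 0.3 kcal/mol, too little to call one the lower. The forecast of 15.5 kcal/mol for the barrier lay 8.6 kcal/mol too low. One last line for my notes. The passage with C9 facing C3 was not computed.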